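`[CH:5]#[N+:6][S-:2].O=C/[CH:9]=[CH:3]/c1ccco1`

Notes to self on one saddle point, for later use. On the alkene, C9 carries the formyl group and C3 carries the furan ring, joined through the ring carbon next to the ring oxygen. On the other molecule, C5 bears one hydrogen and a triple bond to N6, and N6 carries S2, with a formal plus on N6 and a formal minus on S2.

The step as drawn: `[CH:5]#[N+:6][S-:2].O=C/[CH:9]=[CH:3]/c1ccco1>>O=C[C@H:9]1[S:2][N:6]=[CH:5][C@@H:3]1c1ccco1`

Two bonds form, C5-C3 and S2-C9, and a five-membered ring of S2, N6, C5, C3 and C9 closes. C3-C9 drops to a single bond. C5-N6 is drawn triple on the left and double on the right. In the product the formyl group stands on the ring carbon bonded to sulfur, and the furan ring on the neighbouring ring carbon.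

The step drawn here, read from left to right, is a 1,3-dipolar cycloaddition of a nitrile sulfide to an alkene.

The saddle point is s-cis: the carbonyl oxygen on C9 lies on the same side of its bond to C9 as the double bond C3-C9. That saddle point and the minima on both sides were optimised at B3LYP-D3(BJ)/def2-SVP, and each other level here is a single point on those geometries. So what is open: what does each other level do to the barrier, how high is the barrier at each, and what becomes of the reaction energy?

Conventions for these notes: energies are given in electronic energy at B3LYP-D3(BJ)/def2-SVP in the gas phase, unless something else is named, and a barrier is counted from the separated molecules.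

Start with the two levels that carry the functional name of the geometry's level, each with its own basis set. In electronic energy in the gas phase, the change from B3LYP-D3(BJ)/def2-SVP to B3LYP/6-31G(d)//B3LYP-D3(BJ)/def2-SVP raises the barrier, counted from the separated molecules, by 8.6 kcal/mol (this shift includes the effect of dropping the dispersion correction). For the second of that pair, in electronic energy in the gas phase, the change from B3LYP-D3(BJ)/def2-SVP to B3LYP/def2-SVP//B3LYP-D3(BJ)/def2-SVP raises the barrier, counted from the separated molecules, by 8.1 kcal/mol.

Then the two levels whose names begin with omega. In electronic energy in the gas phase, the change from B3LYP-D3(BJ)/def2-SVP to ωB97X-D/6-311+G(d,p)//B3LYP-D3(BJ)/def2-SVP raises the barrier, counted from the separated molecules, by 5.5 kcal/mol. For the other one, in electronic energy in the gas phase, the change from B3LYP-D3(BJ)/def2-SVP to ωB97M-V/def2-TZVP//B3LYP-D3(BJ)/def2-SVP raises the barrier, counted from the separated molecules, by 4.2 kcal/mol.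

One level remains, and it keeps the basis set of the geometry's level. In electronic energy in the gas phase, the change from B3LYP-D3(BJ)/def2-SVP to PBE0-D3(BJ)/def2-SVP//B3LYP-D3(BJ)/def2-SVP lowers the barrier, counted from the separated molecules, by 1.3 kcal/mol.

Now the barriers themselves, in the same order, starting from the geometry's own level. That level has a barrier in electronic energy above the separated molecules at B3LYP-D3(BJ)/def2-SVP in the gas phase that comes to 3.0 kcal/mol. Next stands a barrier in electronic energy above the separated molecules at B3LYP/6-31G(d)//B3LYP-D3(BJ)/def2-SVP in the gas phase that comes to 11.6 kcal/mol. Its partner has a barrier in electronic energy above the separated molecules at B3LYP/def2-SVP//B3LYP-D3(BJ)/def2-SVP in the gas phase that comes to 11.1 kcal/mol. The omega pair opens with a barrier in electronic energy above the separated molecules at ωB97X-D/6-311+G(d,p)//B3LYP-D3(BJ)/def2-SVP in the gas phase that comes to 8.5 kcal/mol. Its second member has a barrier in electronic energy above the separated molecules at ωB97M-V/def2-TZVP//B3LYP-D3(BJ)/def2-SVP in the gas phase that comes to 7.1 kcal/mol. The remaining level has a barrier in electronic energy above the separated molecules at PBE0-D3(BJ)/def2-SVP//B3LYP-D3(BJ)/def2-SVP in the gas phase that comes to 1.6 kcal/mol, and the same saddle point also has a barrier in electronic energy above the complex of the two partners at PBE0-D3(BJ)/def2-SVP//B3LYP-D3(BJ)/def2-SVP in the gas phase that comes to 7.4 kcal/mol. One caution: in a basis of this size each partner borrows the other's basis functions once the two are close, which lowers the complex and the transition state by a few kcal/mol against the separated molecules (basis-set superposition).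

Now the product end of the path, in the same order once more. The geometry's own level puts the step at a reaction energy of -36.1 kcal/mol in electronic energy between the separate, relaxed molecules of the two sides at B3LYP-D3(BJ)/def2-SVP in the gas phase. The pair that comes next has a reaction energy of -29.1 kcal/mol in electronic energy between the separate, relaxed molecules of the two sides at B3LYP/6-31G(d)//B3LYP-D3(BJ)/def2-SVP in the gas phase, and a reaction energy of -27.9 kcal/mol in electronic energy between the separate, relaxed molecules of the two sides at B3LYP/def2-SVP//B3LYP-D3(BJ)/def2-SVP in the gas phase. The omega pair has a reaction energy of -42.4 kcal/mol in electronic energy between the separate, relaxed molecules of the two sides at ωB97X-D/6-311+G(d,p)//B3LYP-D3(BJ)/def2-SVP in the gas phase, and a reaction energy of -46.2 kcal/mol in electronic energy between the separate, relaxed molecules of the two sides at ωB97M-V/def2-TZVP//B3LYP-D3(BJ)/def2-SVP in the gas phase. The remaining level closes the list with a reaction energy of -45.8 kcal/mol in electronic energy between the separate, relaxed molecules of the two sides at PBE0-D3(BJ)/def2-SVP//B3LYP-D3(BJ)/def2-SVP in the gas phase.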